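Fluoroketene, `O=[C:5]=[CH:6]F`, carries one fluorine and one hydrogen on C6, and C6 is doubly bonded to C5, the carbon that also holds the doubly bonded ketene oxygen. C5 bears no substituent of any other kind. The second molecule, `FC(F)(F)c1ccc([CH:2]=[O:8])cc1`, is a benzaldehyde: C2 is its aldehyde carbon, with one hydrogen and the benzene ring attached, and O8 is the oxygen doubly bonded to C2. A trifluoromethyl group stands on the benzene ring, para to the position that bears C2. The fluorine of the ketene therefore sits on a reacting atom, whereas the three fluorines of the trifluoromethyl group sit on a carbon outside the reacting set of atoms.

In this step, two bonds form: C6-C2 joins the fluorine-bearing carbon of the ketene to the aldehyde carbon, and C5-O8 joins the other ketene carbon to the aldehyde oxygen. C6-C5 drops to a single bond, and C2-O8 drops to a single bond. All atoms of both reactants appear in the product, `O=[C:5]1[C@@H:6](F)[C@@H:2](c2ccc(C(F)(F)F)cc2)[O:8]1`. This product contains a ring of four atoms.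

Going round that ring, C5 is bonded to C6, C6 to C2, C2 to O8, and O8 back to C5. C5 is now a carbonyl carbon, with the former ketene oxygen outside the ring, so C5 and O8 form a cyclic ester linkage. C6 still bears its fluorine and its hydrogen and stands next to C5. C2 still bears its hydrogen and the benzene ring, with the trifluoromethyl group in its para position, and stands between C6 and O8. The fluorine and the aryl group thus end up on adjacent ring carbons, and C6 and C2 are both stereocentres, each with a defined configuration in the product as drawn.

For this reaction's class there is a card, counted over 40 reactions that we computed ourselves; as drawn, each is a [2+2] cycloaddition of a ketene with a carbonyl compound to a beta-lactone, and each has a path that joins its two ends; all of them pair a monosubstituted ketene with an aromatic aldehyde. The level is ωB97M-V/def2-TZVP//B3LYP-D3(BJ)/def2-SVP in the gas phase, the energies are electronic, and a barrier counts from the separated molecules. The card's median barrier is 19.0 kcal/mol, and eight of ten of its barriers lie between 12.4 kcal/mol and 24.0 kcal/mol. Tried on its own members, each left out in turn, the median of the others misses the calculated barrier by 3.7 kcal/mol on the mean; 30% of these estimates lie within two kcal/mol. For this reaction the estimate, the median of the other members, is 19.1 kcal/mol. Computed for this reaction itself, the barrier is 13.0 kcal/mol. This barrier lies inside the span in which eight of ten of the card's barriers lie. The estimate came out 6.1 kcal/mol too high, a miss larger than the card's mean error of 3.7 kcal/mol. At the saddle point, C6-C2 measures 2.45 Å to 2.60 Å in eight of ten of the card's reactions, 2.55 Å by the card's estimate and 2.47 Å in the calculation; C5-O8 measures 1.62 Å to 1.78 Å in eight of ten of the card's reactions, 1.70 Å by the card's estimate and 1.79 Å in the calculation. By how far its bonds have changed, this is an early transition state.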